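The drawn structures come first: `N(C(=O)C1[C@H](NC(=S)NC=1C)c1cc(ccc1)[N+](=O)[O-])N[C:5](/[CH:1]=[CH:4]/C)=O.C(C[S-:8])O>>[C@@H:4](/[CH:1]=[C:5](\[O-])NNC(=O)C1[C@H](NC(NC=1C)=S)c1cccc(c1)[N+](=O)[O-])([S:8]CCO)C`. On the left stand the substrate and the hydroxyethanethiolate, with the negative charge on S8. In the substrate, C1 and C4 share a double bond, C4 carries a methyl group, and C5 is a carbonyl carbon bonded to C1 and to a nitrogen. On the right, C4-S8 is a new bond, C4-C1 turns into a single bond and C1-C5 becomes double, with the negative charge on the now singly bonded oxygen at C5. The drawing shows a conjugate addition of a thiolate to an unsaturated carbonyl compound.

What has to be known here? Two things: how high the barrier stands, and how long C4-S8 is at the saddle point. The forecaster saw the structures, the bonds that change, the method and the questions, but no number. The forecaster reasoned that the nitrogen next to C5 would donate its lone pair into that carbonyl and reduce its pull on the alkene. It thought the methyl group on C4 would further lower electrophilicity. The forecaster expected the step to be uphill or close to neutral in the gas phase. The forecaster pictured the thiolate sitting tightly on the acidic hydrazide or thiourea hydrogens. It reasoned that this attraction would have to be given up or reorganized for sulfur to reach C4, and that this would raise the barrier. It reasoned that polarizable sulfur anions should have intrinsically low barriers in the gas phase, which would work the other way. The forecaster judged that an uphill step with a weak acceptor should have a fairly late transition state. It reasoned that C4-S8 should remain well stretched there. The forecaster concluded with one figure for the barrier and one for C4-S8 at the transition state.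

On what footing can these be tested? The neural network potential OrbMol v2 gave both geometries and energies. The potential imitates ωB97M-V/def2-TZVPD. Energies and geometries both include a correction from a small network taught on like steps at the potential's target DFT level. For all that comes next, barriers are counted from the complex of both partners, in gas-phase electronic energy.

What separates the two sides of the step? The calculation gives a reaction energy that comes to -6.1 kcal/mol, between the two end minima. At this level and between these minima, the forecaster's guess of an uphill or near-neutral step did not hold. And how high is the climb? This step has a 2.4 kcal/mol barrier. The blind guess of 16.0 kcal/mol for the barrier lay 13.6 kcal/mol too high. Only one starting arrangement and conformer of the partners was followed.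

What does the saddle point look like? One convention is needed here: GFN2-xTB gave both the charges and the Wiberg bond orders. Does charge move between the partners? The hydroxyethanethiolate has given up electron density at the transition state, and the substrate has taken up electron density at the transition state. And the three bonds? The optimised structure shows C4-S8 with a bond order of 0.28 at the saddle, C4-C1 with a bond order of 1.58 and C1-C5 with a bond order of 1.17.

One question remains: how long is the new bond? The calculation shows C4-S8 of length 1.88 Å at the end of the path, against a C4-S8 distance of 2.57 Å at the transition state. The forecast of 2.35 Å for C4-S8 proved 0.22 Å too short. Not drawn is a hydrogen bond at all three points, from a hydroxyl hydrogen to a carbonyl oxygen (four bonds from C5). In one direction, forward or back, the barrier is near the error of the method. The saddle point lies below the separated partners.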